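Before you ask what happens, look at which groups sit at the labelled atoms of this reaction: `O=c1o[cH:9][cH:3][cH:4][cH:6]1.NC(=O)[CH:8]=[CH2:7]>>NC(=O)[C@@H:8]1[C@H:6]2C(=O)O[C@H:9]([CH:3]=[CH:4]2)[CH2:7]1`. The step drawn here, read from left to right, is a Diels-Alder reaction of a 2-pyrone with an alkene. What do you find at the reacting atoms? The molecule on the left is a six-membered ring holding one oxygen, with a carbonyl carbon bonded to that oxygen: a cyclic ester. C9 is bonded to the ring oxygen and C6 to the carbonyl carbon, and each carries one hydrogen. In the alkene, C8 carries an amide group and one hydrogen, while C7 is a methylene end. What is new on the product side? C6-C8 forms, and C9-C7 forms; each is a new bond between the two molecules. What is gone? No atom leaves. C8-C7 drops to a single bond. In the former pyrone ring, C6-C4 drops to a single bond, as does C3-C9, and C4-C3 rises to a double bond. The product is a bridged bicyclic lactone with three two-atom links joining C6 and C9: the ester unit, C4-C3 and C8-C7. C6, C8 and C9 each carry one hydrogen and three heavier neighbours. The two levels differ in how the energy is computed, not in the structures: the geometries are those of B3LYP-D3(BJ)/def2-SVP; a reaction energy is the difference between the separate, relaxed molecules of the two sides; the energies are electronic, in the gas phase. At B3LYP/def2-SVP this step's reaction energy is -17.8 kcal/mol; at B3LYP-D3(BJ)/def2-SVP it is -26.6 kcal/mol, a shift of -8.8 kcal/mol. Within the class, over 317 counted steps, the median shift is -10.4 kcal/mol and eight of ten fall between -12.2 kcal/mol and -8.8 kcal/mol; this step, one of those counted, lies at the upper end of that span. With a further step of this class in hand, the class's rule gives that step's reaction energy at B3LYP-D3(BJ)/def2-SVP as the one at B3LYP/def2-SVP less 10.4 kcal/mol; 1.8 kcal/mol is the margin (how far that span reaches from its median); it is the shift's spread that the margin measures: how near either level comes to the true value is another matter. For this step the rule yields -17.8 kcal/mol less 10.4 kcal/mol, that is -28.2 kcal/mol; at B3LYP-D3(BJ)/def2-SVP the calculation gives -26.6 kcal/mol, a gap of 1.6 kcal/mol, inside the margin.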